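Which bonds have to be made and broken in `CC(N)(C[CH:1](C)C)[C:7](C)=[O:6]>>CC1(N)C[C:1](C)(C)[C:7]1(C)[OH:6]`? Two bonds form, C1-C7 and O6-H1; one breaks, C1-H1; and C7-O6 drops to a single bond. The steps of its class are taken from two public data sets and computed anew: those in which the same pattern of bonds between the same elements forms, breaks and changes in order.

What are you looking at on the left of the arrow? The reactant `C[C:7](=[O:6])C(C)(N)C[CH:1](C)C` is an open-chain amino ketone, and neither it nor the product carries a formal charge. Start at the carbonyl group. C7 is double-bonded to the oxygen O6, and it also bears a methyl group and a neighbouring carbon. That neighbouring carbon carries a methyl group, an amino group and a methylene group. Walk on through the methylene group and you reach C1, which bears two methyl groups and the hydrogen H1. How far apart are the two carbons that have to join? Count along the chain and you find three bonds between C1 and C7, with two carbon atoms in between.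

Where does H1 go? It leaves C1 and ends up on O6, the oxygen of the carbonyl group. What do the reacting atoms look like at the saddle point? C1, C7, O6 and H1 form a ring of four atoms there.

And what do you have on the right of the arrow? The product `C[C:1]1(C)CC(C)(N)[C:7]1(C)[OH:6]` is a cyclobutanol. The new C1-C7 bond closes a four-membered carbon ring. C7 now bears a hydroxyl group beside its methyl group, and C1 bears its two methyl groups and no hydrogen.

Electronic energies in the gas phase, barriers from the minimum at the reactant end of the path; both levels on geometries from B3LYP-D3(BJ)/def2-SVP. From M06-2X/def2-TZVP to ωB97M-V/def2-TZVP this step's barrier goes from 85.4 kcal/mol to 85.4 kcal/mol: by 0.0 kcal/mol. For that change the class's median is -0.4 kcal/mol over 95 steps computed alike; eight of ten lie between -1.8 kcal/mol and +0.6 kcal/mol; this step lies inside that span. Between M06-2X/def2-TZVP and ωB97M-V/def2-TZVP the class's median move is small, -0.4 kcal/mol: on a next step of this class computed alike it is the allowance that counts: 1.4 kcal/mol around the barrier at M06-2X/def2-TZVP with the median added, as in eight of ten or more of these steps. For this step too the sum came within the allowance: 85.0 kcal/mol, 0.4 kcal/mol from its barrier at ωB97M-V/def2-TZVP; with nothing added the two barriers lie 0.0 kcal/mol apart; this step is one of the 95 steps counted.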